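`C[N+:4](C)([C:5]1([CH3:6])CCCC1)[O-:3]`

Which bonds change when this amine oxide reacts, and between which named atoms? Two methyl groups and the oxygen O3 sit on the nitrogen N4, and N4 is bonded to C5, a member of a five-membered carbon ring that also bears the methyl carbon C6, with H6 among the three hydrogens of C6: `C[N+:4](C)([C:5]1([CH3:6])CCCC1)[O-:3]>>C1CC[C:5](=[CH2:6])C1.C[N:4](C)[OH:3]`. As drawn, from left to right, this step is a Cope elimination. In the reactant `[CH3:6][C:5]1([N+:4](C)(C)[O-:3])CCCC1`, N4 bears a formal positive charge and O3 a formal negative charge. One bond forms and two break. H6 leaves C6, and H6-C6 breaks. H6 passes to O3, and the new bond H6-O3 forms. C5-N4 breaks, which parts the nitrogen from the ring. C6-C5 rises to a double bond. One molecule gives two. The hydrocarbon `[CH2:6]=[C:5]1CCCC1` has C6 as a methylene end on the ring carbon C5. The other product, `C[N:4](C)[OH:3]`, is a neutral hydroxylamine, with no formal charge on N4 or O3.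

The barriers told here are electronic energies, all at B3LYP-D3(BJ)/def2-SVP; every barrier is taken from the reactant at its lowest located minimum; no structure was relaxed in a solvent model: each such model acts on the gas-phase geometries as they are. For this step the calculation gives a barrier of 21.8 kcal/mol in the gas phase and of 24.1 kcal/mol in a conductor-like polarizable continuum model of toluene, and the shift is +2.3 kcal/mol. Taking the 73 counted steps of the class together, the same change of medium shifts the barrier by +2.4 kcal/mol in the median, and by +1.4 kcal/mol to +3.0 kcal/mol in eight of ten; this step belongs to those counted and lies within that span. When a further step of the class is taken up, to get the barrier in the conductor-like model of toluene, add 2.4 kcal/mol to the one in the gas phase, the margin being 1.0 kcal/mol, the farthest that the span runs from its median; the margin is as wide as the shift scatters in the class and says nothing of a model's accuracy. Worked through for this step, 21.8 kcal/mol plus 2.4 kcal/mol equals 24.2 kcal/mol; the barrier computed in the conductor-like model of toluene is 24.1 kcal/mol, and that leaves 0.1 kcal/mol, inside the margin; had nothing been added, 2.3 kcal/mol would lie between the two. This step's gas-phase barrier is better taken from ωB97M-V/def2-TZVP, which on the same geometries gives 31.2 kcal/mol.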